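The bonds that have to be made and broken are read from the labelled reaction `O=C(C(F)(F)F)[C:7]1=[CH:10][C@H:6]2[CH:4]=[CH:5][C@@H:2]1[CH2:1][CH2:3]2>>O=C(C(F)(F)F)[c:7]1[cH:10][cH:6][cH:4][cH:5][cH:2]1.[CH2:1]=[CH2:3]`. The step drawn here, read from left to right, is a retro-Diels-Alder loss of an alkene from a bicyclooctadiene to an arene. The two bonds that break are C6-C3 and C2-C1, and no bond forms between atoms that are unbonded in the reactant. The reactant `O=C([C:7]1=[CH:10][C@H:6]2[CH:4]=[CH:5][C@@H:2]1[CH2:1][CH2:3]2)C(F)(F)F` is a bicyclic diene with two bridgehead carbons, C2 and C6, each bearing one hydrogen. Three two-carbon bridges join these bridgeheads, and any two of the bridges make a six-membered ring with them. In the bridge of C7 and C10, a double bond joins the two carbons, C7 is bonded to C2, and C10 is bonded to C6. In the bridge of C5 and C4, a double bond likewise joins the two carbons, C5 is bonded to C2, and C4 is bonded to C6. The third bridge is saturated: its two methylene carbons are C1, on C2, and C3, on C6. C7 bears the trifluoroacetyl group and no hydrogen, whereas C10, C5 and C4 each bear one hydrogen. The carbonyl carbon and its trifluoromethyl group carry no labels, and their bonds stay as drawn. With C6-C3 and C2-C1 broken, C1-C3 rises to a double bond, and these two carbons leave as ethene, `C=C`. C6-C10, C6-C4, C7-C2 and C2-C5 gain double-bond character. C2, C7, C10, C6, C4 and C5 make up the new benzene ring of `O=C([c:7]1[cH:10][cH:6][cH:4][cH:5][cH:2]1)C(F)(F)F`, which holds C10-C7 and C5-C4 as ring bonds and bears the trifluoroacetyl group on C7. Geometries from B3LYP-D3(BJ)/def2-SVP; on them electronic energies in the gas phase, barriers from the reactant at its lowest located minimum. The barrier of this step: 30.2 kcal/mol at B3LYP/def2-SVP; 29.0 kcal/mol at B3LYP-D3(BJ)/def2-SVP; the move, -1.2 kcal/mol. Eight of ten of the 112 steps of its class computed alike show a move between -1.5 kcal/mol and -0.8 kcal/mol, with a median of -1.1 kcal/mol: this step lies inside that span. In eight of ten or more of these steps the class's median, added to the barrier at B3LYP/def2-SVP, gave the barrier at B3LYP-D3(BJ)/def2-SVP to within 0.4 kcal/mol: on a next step of the class computed alike allow for that much. For this step too the sum came within the allowance: 29.1 kcal/mol, 0.1 kcal/mol from its barrier at B3LYP-D3(BJ)/def2-SVP; without the median added the miss is 1.2 kcal/mol; this step is one of the 112 steps counted.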